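Question: in `O=[N+]([O-])c1cccc([C@H:8]2[CH:9]=[CH:2][CH2:5][S@:3](=O)[O:6]2)c1>>O=[N+]([O-])c1cccc(/[CH:8]=[CH:9]/[CH:2]=[CH2:5])c1.O=[S:3]=[O:6]`, what happens to the bonds C5-S3, C8-O6, C5-C2, C9-C8, O6-S3 and C2-C9, and what barrier does the calculation give for the step?

As drawn, from left to right, this step is a retro-hetero-Diels-Alder loss of sulfur dioxide from a sultine to a diene.

C5-S3 and C8-O6 are the two bonds that break. C5-C2, C9-C8 and O6-S3 each rise to a double bond, and C2-C9 drops to a single bond. Every change beyond the two breaking bonds is a change of order between atoms that are already joined in the reactant.

The reactant is a six-membered ring made of C8, C9, C2, C5, S3 and O6. Its one carbon-carbon double bond lies between C9 and C2, and each of these two atoms carries one hydrogen. C8 is a stereocentre: it bears one hydrogen, the ring oxygen O6, C9 and a phenyl ring, and that phenyl ring has a nitro group meta to C8. C5 is a methylene carbon joined to C2 and S3. S3 is a second stereocentre, bonded to C5, to O6 and to a doubly bonded oxygen outside the ring, which carries no label. The transition state is exo, and there the reacting atoms form a ring of six atoms.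

The products are two separate molecules. The new diene has its double bonds at C9-C8, drawn trans, and at C5-C2; C8 keeps the nitrophenyl ring and C5 is now a terminal methylene. Sulfur dioxide carries away S3 with O6 and the unlabelled oxygen.

The geometries come from B3LYP-D3(BJ)/def2-SVP; the barriers, electronic energies in the gas phase, count from the reactant at its lowest located minimum.

-0.1 kcal/mol: by so much this step's barrier moves from M06-2X/def2-TZVP, 21.8 kcal/mol, to ωB97M-V/def2-TZVP, 21.7 kcal/mol.

That move has a median of -0.1 kcal/mol in its class (82 steps computed alike) and runs from -0.9 kcal/mol to +0.4 kcal/mol in eight of ten: this step lies inside that span.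

A small median move, -0.1 kcal/mol: what counts on a next step of this class computed alike is the allowance, 0.8 kcal/mol around the barrier at M06-2X/def2-TZVP with the median added: it held in eight of ten or more of these steps.

For this step the sum is 21.7 kcal/mol and the barrier at ωB97M-V/def2-TZVP 21.7 kcal/mol: 0.0 kcal/mol apart, within the allowance; without the median added the miss is 0.1 kcal/mol; this step is itself among the 82 steps counted.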